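`COC(=O)[C:5]#[N+:7][N-:4]C.C[C@@H](CC#N)[CH:1]=[O:2]`

Bonds to make: C5-O2 and N4-C1, two new bonds. Bonds that change without going away: O2-C1 drops to a single bond and C5-N7 drops to a double bond. Nothing leaves; all the atoms of both molecules end up in one. The reaction as drawn, for later me: `COC(=O)[C:5]#[N+:7][N-:4]C.C[C@@H](CC#N)[CH:1]=[O:2]>>COC(=O)[C:5]1=[N:7][N:4](C)[C@@H:1]([C@@H](C)CC#N)[O:2]1`. As drawn, from left to right, this step is a 1,3-dipolar cycloaddition of a nitrile imine to a carbonyl group.

Left partner, `COC(=O)[C:5]#[N+:7][N-:4]C`: the chain is C5, N7, N4. C5 carries the ester group, N7 has the formal plus charge, and N4 has the formal minus charge and a methyl group. C5 has two neighbours, the ester carbon and N7, and its link to N7 is drawn triple. Right partner, `C[C@@H](CC#N)[CH:1]=[O:2]`: C1 is the aldehyde carbon, double-bonded to O2, with one hydrogen and a stereocentre next to it; that stereocentre holds a methyl group and a cyanomethyl arm. The ester group and the cyano group are drawn alike on both sides, so neither belongs to the reacting set.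

Product side, `COC(=O)[C:5]1=[N:7][N:4](C)[C@@H:1]([C@@H](C)CC#N)[O:2]1`: C5, N7, N4, C1 and O2 now make a five-membered ring. The pairing to keep straight: C5 ends up on O2 and N4 ends up on C1, so the two ends of the chain attach to the two atoms of the carbonyl group. C1 is a new stereocentre, drawn with one hydrogen, O2, N4 and the old stereocentre around it. N4 keeps its methyl group, and the drawing has no formal charge left.

Conventions for these notes: unless the sentence names something else, read every energy as electronic energy at B3LYP-D3(BJ)/def2-SVP in the gas phase and every barrier as measured from the complex of the two partners. Also, bond orders are Wiberg bond orders in the IAO basis.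

Where does the transition state lie? The transition state comes at 47% of the stretch of the path in which the bonds change. And how far have the bond changes come by then? Judged by how far the bond changes have come at the transition state, 29% on average (under 40% early, over 60% late), the transition state is early; the per cent of the stretch says where it lies on the way, which is another measure.

Now C5 against O2 and N4 against C1: at 47% of the stretch of the path in which the bonds change, the electronic energy at B3LYP-D3(BJ)/def2-SVP in the gas phase is 10.0 kcal/mol above the complex of the two partners, with C5-O2 at 2.09 Å (bond order 0.26), N4-C1 at 2.09 Å (0.34).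

How high is the barrier? The climb comes out as a 10.0 kcal/mol barrier above the complex of the two partners, in electronic energy at B3LYP-D3(BJ)/def2-SVP in the gas phase. Beside it stands an 11.7 kcal/mol barrier above the complex of the two partners, in electronic energy at ωB97M-V/def2-TZVP//B3LYP-D3(BJ)/def2-SVP in the gas phase.

Along the path the bonds change in one stage.

Then C5-O2 and N4-C1 once more: at 77% of the stretch of the path in which the bonds change, the electronic energy at B3LYP-D3(BJ)/def2-SVP in the gas phase is 4.4 kcal/mol below the complex of the two partners, with C5-O2 at 1.70 Å (bond order 0.71), N4-C1 at 1.78 Å (0.72).

From the point at 77% of that stretch the energy has 37.0 kcal/mol yet to fall to the minimum at the product end of the path. The calculation gives a -41.4 kcal/mol reaction energy between the minima at the two ends of the path, in electronic energy at B3LYP-D3(BJ)/def2-SVP in the gas phase.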